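Start with what sits on and next to the reacting atoms in this reaction: `O=[C:6]1[O:5][C@H:9]2C[C@@H:8]12>>C1[CH:9]=[CH:8]1.O=[C:6]=[O:5]`. You see a carbonyl group at C6, with the ring oxygen O5 on the same carbon, and you see C8 and C9 each bearing one hydrogen, with a methylene carbon bonded to both of them. The class of this step gathers steps that start from one molecule, drawn from two public data sets and recomputed at one level, in each of which, as here, a carbon-carbon bond breaks, a carbon-oxygen bond breaks, a carbon-carbon single bond becomes a double bond and a carbon-oxygen single bond becomes a double bond. Membership goes by the changing bonds and by which of them share an atom, not by what else the molecule bears; the largest member has 9 non-hydrogen atoms.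

What is the molecule on the left? It is a cyclic ester, drawn as two fused rings. One ring has four atoms: C6, O5, C9 and C8. The other has three: C8, C9 and the methylene carbon. The two rings share the bond between C8 and C9, and that is the bond whose order changes on the carbon side. Look at each of the two outer links. C6 is held to the hydrocarbon part through C8, and O5 is held to it through C9. Which bonds change, then? Two bonds break, C6-C8 and O5-C9. C9-C8 rises to a double bond, and C6-O5 rises to a double bond. At the saddle point the reacting atoms form a ring of four atoms. And what is new on the right? There are now two molecules: carbon dioxide, `O=[C:6]=[O:5]`, where C6 bears two double bonds to oxygen, and cyclopropene, `[CH:8]1=[CH:9]C1`, a three-membered ring with its double bond between C8 and C9.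

In this class one molecule passes through the saddle point; level, geometries and harmonic frequencies: B3LYP-D3(BJ)/def2-SVP; an ideal gas, 298.15 K, 1 atm; barriers count from the minimum at the reactant end of the path. To the electronic barrier are added the changes in zero-point energy and thermal enthalpy and the entropy term, which is minus the temperature times the change in entropy. -4.3 kcal/mol: that is the correction of this step, whose barrier is 49.8 kcal/mol in electronic energy and 45.5 kcal/mol in free energy. -1.4 kcal/mol is the entropy term by itself: translation and nearly all rotation of the single molecule carry through to the saddle point unchanged. Over 90 counted steps of the class: a median correction of -3.5 kcal/mol, -4.6 kcal/mol to -2.7 kcal/mol for four in five; this step's correction lies inside that range. For a further step of the class: its electronic barrier less 3.5 kcal/mol, margin 1.1 kcal/mol: enough in at least four of five counted steps. What the median correction gives here, 46.3 kcal/mol, misses the computed 45.5 kcal/mol by 0.8 kcal/mol: inside the margin.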